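`Fc1cc(F)cc(-c2ccc[n:4]c2)c1.C[C:8](=[O:6])[O:7][OH:2]`

Two bonds have to be made, N4-O2 and H2-O6, and two have to be broken, O2-H2 and O2-O7, in the reaction `Fc1cc(F)cc(-c2ccc[n:4]c2)c1.C[C:8](=[O:6])[O:7][OH:2]>>Fc1cc(F)cc(-c2ccc[n+:4]([O-:2])c2)c1.C[C:8]([OH:6])=[O:7]`. As drawn, from left to right, this step is an oxidation of a pyridine at nitrogen to its N-oxide by a peracid. One reactant has a six-membered pyridine ring whose nitrogen, N4, stands between two ring carbons and carries no substituent. The ring carbon two bonds from N4 on one side of the ring bears a phenyl ring, and that phenyl ring has a fluorine on each of the two carbons meta to the link between the rings. The other reactant is peracetic acid. Its carbon C8 bears a methyl group, a double bond to O6 and a single bond to O7. O7 is joined to O2, and O2 carries H2. H2 and O6 stand at the two ends of a five-atom chain that runs through O2, O7 and C8. The reacting atom of the pyridine is N4, and the oxygen that it receives is O2. In the acid group, C8-O6 drops to a single bond and O7-C8 rises to a double bond. New in the products are the bond between N4 and O2, with a formal positive charge on N4 and a formal negative charge on O2, and a hydroxyl group on C8 made of O6 and H2, in acetic acid. B3LYP-D3(BJ)/def2-SVP for energies, geometries and harmonic frequencies alike, ideal gases at 298.15 K and 1 atm each; in this class two molecules meet at the saddle point, and barriers count from the separated molecules. The Gibbs free energy of activation is the electronic barrier plus the changes in zero-point energy and thermal enthalpy, plus the entropy term, which is minus the temperature times the change in entropy. On this step a correction of +10.5 kcal/mol links the electronic barrier, 12.9 kcal/mol, to the barrier in free energy, 23.4 kcal/mol. At the saddle point the two partners travel and tumble as one body; the free motion that is lost shows in the entropy term, +10.6 kcal/mol by itself. In the 58 steps counted for this class the median correction is +10.2 kcal/mol, four in five from +9.7 kcal/mol to +12.4 kcal/mol; this step's correction lies inside that range. With 10.2 kcal/mol added, the electronic barrier met the barrier in free energy within 2.2 kcal/mol in at least four of five counted steps; the same serves for a further step of the class. 12.9 kcal/mol plus 10.2 kcal/mol makes 23.1 kcal/mol; computed: 23.4 kcal/mol; the gap, 0.3 kcal/mol, lies inside the margin.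

How often such an estimate holds was counted on some computed cases of the class; for further cases it may hold less often.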